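`C1N(C(=O)O[C@H]1Cn1nncc1)c1cc(F)c(N2CCN(CC2)C(=O)c2cccn[c:3]2[Cl:6])cc1.C[S-:8]`

The bonds at stake are C3-S8 and C3-Cl6, and the reaction as drawn is `C1N(C(=O)O[C@H]1Cn1nncc1)c1cc(F)c(N2CCN(CC2)C(=O)c2cccn[c:3]2[Cl:6])cc1.C[S-:8]>>C(n1nncc1)[C@@H]1OC(=O)N(c2cc(c(cc2)N2CCN(C(=O)c3cccn[c:3]3[S:8]C)CC2)F)C1.[Cl-:6]`. The step is an attack by an anion at a halogen-bearing aromatic carbon. C3-S8 forms and C3-Cl6 breaks, and those are the only two bonds that change.

Now look at what surrounds the reacting atoms. In the substrate, C3 is a ring carbon with three neighbours: Cl6, the ring nitrogen, and the ring carbon that carries the amide carbonyl. S8 carries the negative charge of the methanethiolate, and its other neighbour is a methyl group. The substrate bears no formal charge. In the products, S8 is bonded to C3 and keeps its methyl group, while Cl6 is a chloride ion with the negative charge. The piperazine ring, the fluorinated benzene ring, the cyclic carbamate and the triazole are the same on both sides of the drawing.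

The drawing leaves several things open. How long are the two bonds at the saddle point? What bond order does each carry there? Which partner gives electrons? How high does the barrier lie, and where does the step finish?

Take the lengths. The substrate has C3-Cl6 measuring 1.75 Å at the reactant end of the path, and the product has C3-S8 measuring 1.78 Å in the path's last minimum. The saddle point has C3-S8 of length 2.24 Å and C3-Cl6 at 1.81 Å at the transition state.

Bond orders come next. A word on terms: GFN2-xTB yielded the Wiberg bond orders and the charges. The computation finds C3-S8 with a bond order of 0.47 in the transition structure, beside C3-Cl6 with a bond order of 0.89.

Then the electrons. On the matter of charge, the methanethiolate has given up charge at the saddle point, and the substrate has taken up charge at the transition state.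

That leaves the energy. For these numbers, counting starts at the partners' complex, with gas-phase electronic energy, except where stated. Behind both geometries and energies stands a neural network potential, OrbMol v2. The step has to clear a barrier of 13.7 kcal/mol. For the step as a whole, the computed figure is a -26.9 kcal/mol reaction energy, between the two end minima, with the products together as one complex. The path was traced from a single initial conformer. The potential was built to copy ωB97M-V/def2-TZVPD. The energy of the saddle point was lowered by three tenths of a kcal/mol, to agree with DFT on similar steps.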